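Start with what sits on the reacting atoms. The left side holds two molecules, `C=C[C:1]#[N+:5][O-:3]` and `C[C:9](c1ncco1)=[S:7]`; the right side holds one, `C=C[C:1]1=[N:5][O:3][C@@:9](C)(c2ncco2)[S:7]1`. As drawn, from left to right, this step is a 1,3-dipolar cycloaddition of a nitrile oxide to a thiocarbonyl group.

The nitrile oxide is an open chain: a vinyl group on C1, then the triple bond C1-N5, then O3 at the end, with a formal plus charge on N5 and a formal minus charge on O3. Its partner is a thioketone. C9 carries a methyl group and an oxazole ring, joined through the ring carbon that lies between the ring oxygen and the ring nitrogen, and S7 is double-bonded to C9. Neither C1 nor C9 bears a hydrogen.

The product is a single molecule built around a five-membered ring that holds two carbons, a nitrogen, an oxygen and a sulfur. Two bonds form: C1-S7 joins the nitrile oxide carbon to the sulfur, and O3-C9 joins the nitrile oxide oxygen to the thiocarbonyl carbon. No atom leaves, and no bond is cut outright. The triple bond C1-N5 drops to a double bond, and S7-C9 drops to a single bond. The formal charges on N5 and O3 are gone from the drawing. C9 now carries four different groups and is a stereocentre, drawn with one configuration.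

The class is one in which two molecules become one; the geometries, the harmonic frequencies and the energies all come from one level, B3LYP-D3(BJ)/def2-SVP in the gas phase; both reaction energies are taken between the separate, relaxed molecules of the two sides, the reactant side's energy being taken off the product side's; free energies are for ideal gases at 298.15 K, each species at 1 atm. For this step the calculation gives a reaction energy of -35.7 kcal/mol in electronic energy and of -19.3 kcal/mol in free energy: its correction is +16.4 kcal/mol. +14.6 kcal/mol is the entropy term by itself: two freely moving molecules have become one, which trades translation and rotation for vibration; zero-point energy and thermal enthalpy make up the other +1.8 kcal/mol of the correction. Across all classes, over 22,021 computed steps in which two molecules become one (none larger than 28 non-hydrogen atoms), the median correction is +18.1 kcal/mol, four in five from +16.1 kcal/mol to +19.7 kcal/mol; for a step whose class is not counted, that gives: electronic reaction energy plus 18.1 kcal/mol, margin 2.0 kcal/mol. The margin is too narrow for some kinds of joining, though, whose correction is only about 15 kcal/mol. Set apart as this class, 71 counted steps show a median correction of +16.5 kcal/mol, with +15.3 kcal/mol to +18.0 kcal/mol for four in five; the step told here stands inside that range. The finer rule puts the reaction energy in free energy of a further step of the class at its electronic reaction energy plus 16.5 kcal/mol, margin 1.5 kcal/mol, that range's farthest reach from its median; the margins told here describe the correction's spread, not the reaction energy's accuracy. Here the rule by the count of molecules yields -17.6 kcal/mol and the calculation -19.3 kcal/mol: a gap of 1.7 kcal/mol, inside that rule's margin of 2.0 kcal/mol. The class's rule on this step: -35.7 kcal/mol plus 16.5 kcal/mol gives -19.2 kcal/mol, 0.1 kcal/mol from the computed -19.3 kcal/mol, inside the class's margin of 1.5 kcal/mol; on this step the class's rule is the closer of the two. This step's electronic reaction energy is better taken from ωB97M-V/def2-TZVP, which on the same geometries gives -44.9 kcal/mol.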